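The question is how the step `CO/[CH:6]=[CH:2]/COC/[CH:7]=[CH:4]/[CH:3]=[CH:1]/F>>CO[C@@H:6]1[C@H:2]2COC[C@@H:7]2[CH:4]=[CH:3][C@@H:1]1F` runs along its path, where its transition state lies and how high its barrier stands.

C7-C2 and C1-C6 are the two new bonds that form. C7-C4, C3-C1 and C2-C6 each drop to a single bond, and C4-C3 rises to a double bond. As drawn, from left to right, this step is an intramolecular Diels-Alder reaction. The diene runs from C7 through C4 and C3 to C1, and the other reacting double bond is C2-C6. C1 carries the fluorine atom and C6 the methoxy group. C7 and C2 are already tied to each other through a chain of methylene, oxygen and methylene, so the diene and the other double bond belong to one molecule. The drawn product `CO[C@@H:6]1[C@H:2]2COC[C@@H:7]2[CH:4]=[CH:3][C@@H:1]1F` has a six-membered carbon ring fused to a five-membered ring that holds the oxygen atom. In that structure C1, C2, C6 and C7 are all stereocentres. The answer has to settle three points: the place of the transition state on the path, the height of its barrier, and the state of the forming bonds there.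

For the energies that come, unless something else is named, barriers are counted from the minimum at the reactant end of the path and given in electronic energy, in the gas phase, at B3LYP-D3(BJ)/def2-SVP. For the bonds, bond orders are Wiberg bond orders in the IAO basis and charges are IAO charges.

Along the path the atom pairs to watch are C7 with C2 and C1 with C6. In the calculation, at 26% of the stretch of the path in which the bonds change, the electronic energy at B3LYP-D3(BJ)/def2-SVP in the gas phase is 21.9 kcal/mol above the minimum at the reactant end of the path, with C7-C2 at 2.30 Å (bond order 0.19), C1-C6 at 2.52 Å (0.13).

Where does the transition state lie? The transition state lies at 43% of the stretch of the path in which the bonds change. How high is the barrier? The step has a barrier that comes to 25.5 kcal/mol above the minimum at the reactant end of the path, in electronic energy at B3LYP-D3(BJ)/def2-SVP in the gas phase. A second level of theory gives a barrier that comes to 30.0 kcal/mol above the minimum at the reactant end of the path, in electronic energy at ωB97M-V/def2-TZVP//B3LYP-D3(BJ)/def2-SVP in the gas phase. Is the transition state early or late? At the transition state the two forming bonds stand, on average, at 36% of their change in bond order; under 40% counts as early and over 60% as late, so it is early; the per cent of the stretch measures something else, the place on the way. At the transition state the ring fusion is trans. Along the path the bonds change in one stage.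

Now C7-C2 and C1-C6 are the bonds to read once more. On the computed path, at 100% of the stretch of the path in which the bonds change, the electronic energy at B3LYP-D3(BJ)/def2-SVP in the gas phase is 16.1 kcal/mol below the minimum at the reactant end of the path, with C7-C2 at 1.58 Å (bond order 0.94), C1-C6 at 1.69 Å (0.89). From the point at 100% of that stretch the energy has 13.2 kcal/mol yet to fall to the minimum at the product end of the path. The calculation gives a reaction energy of -29.3 kcal/mol between the minima at the two ends of the path, in electronic energy at B3LYP-D3(BJ)/def2-SVP in the gas phase.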